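What sits on and next to the reacting atoms can be read straight off the drawing: `CC(=O)[N-:9][N+:7](C)=[CH2:2].C=CC[CH:3]=[CH2:6]>>C=CC[C@H:3]1[CH2:2][N:7](C)[N:9](C(C)=O)[CH2:6]1`. As drawn, from left to right, this step is a 1,3-dipolar cycloaddition of an azomethine imine to an alkene.

The azomethine imine `[CH2:2]=[N+:7](C)[N-:9]C(C)=O` is an open chain of three reacting atoms, C2, N7 and N9. C2 is a methylene end with two hydrogens, joined by a double bond to N7. N7 carries the formal positive charge and a methyl group. N9, bonded to N7, carries the formal negative charge and an acetyl group. The alkene `C=CC[CH:3]=[CH2:6]` is a five-carbon chain with a double bond at each end. One of these double bonds reacts, C3-C6. C6 is a methylene end with two hydrogens. C3 bears one hydrogen and an allyl group, and the double bond of that allyl group stands unchanged in the product.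

The two ends of the three-atom chain each take one alkene carbon. The C2-C3 bond forms between the methylene end of the azomethine imine and the carbon that bears the allyl group. The N9-C6 bond forms between the nitrogen that bears the acetyl group and the methylene end of the alkene. In the same step C2-N7 drops to a single bond, and C3-C6 drops to a single bond.

The product `C=CC[C@H:3]1[CH2:2][N:7](C)[N:9](C(C)=O)[CH2:6]1` has a new five-membered ring with two neighbouring nitrogens and no formal charges. C3 is now a stereocentre, bearing the allyl group and one hydrogen within the ring.

The geometries come from B3LYP-D3(BJ)/def2-SVP; the barriers, electronic energies in the gas phase, count from the separated molecules. Between B3LYP-D3(BJ)/def2-SVP and ωB97M-V/def2-TZVP this step's barrier moves by +5.9 kcal/mol: from 7.8 kcal/mol to 13.7 kcal/mol. Among the 97 steps of its class computed alike the median move is +5.7 kcal/mol; between +5.0 kcal/mol and +7.1 kcal/mol lie eight of ten: this step lies inside that span. In eight of ten or more of these steps the class's median, added to the barrier at B3LYP-D3(BJ)/def2-SVP, gave the barrier at ωB97M-V/def2-TZVP to within 1.4 kcal/mol: on a next step of the class computed alike allow for that much. For this step too the sum came within the allowance: 13.5 kcal/mol, 0.2 kcal/mol from its barrier at ωB97M-V/def2-TZVP; with nothing added the two barriers lie 5.9 kcal/mol apart; this step is itself among the 97 steps counted.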